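At what point of its path does the saddle point of the step `Br/[CH:3]=[CH:7]/[CH2:1][N:8]=[N+:6]=[N-:4]>>Br[C@@H:3]([N:4]=[N+:6]=[N-:8])[CH:7]=[CH2:1]` stand, and where does that place the step among others of its class?

As drawn, C3 is a carbon of the carbon-carbon double bond of the reactant, and it bears a bromine atom and one hydrogen. C7, the other carbon of that double bond, bears one hydrogen and is joined to C1. C1 is a methylene carbon, and its remaining bond goes to N8 of an azide group. Within that azide group, N8 is joined to the central N6, which carries the formal plus charge, and N6 is joined to the terminal N4, which carries the formal minus charge. The six atoms C3, C7, C1, N8, N6 and N4 are linked in that order, and C3 and N4 stand at the two ends of this chain.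

As drawn, from left to right, this step is a [3,3]-sigmatropic shift of an allylic azide (Winstein rearrangement).

The two ends of the chain become bonded to each other: N4-C3 forms. At the middle of the chain, N8-C1 breaks. C1-C7 rises to a double bond, and C7-C3 drops to a single bond. N4-N6 and N6-N8 are drawn as double bonds on both sides of the arrow, and the formal plus charge stands on N6 on both sides. The formal minus charge stands on N4 in the reactant and on N8 in the product. Every hydrogen stays on its carbon, and the bromine atom stays on C3.

In the product, C3 bears four different groups: the bromine atom, one hydrogen, N4 of the azide group and C7. It is drawn as a defined stereocentre. C7 bears one hydrogen and C1 is a terminal methylene end of the new double bond. The azide group is now attached through N4, and N8 is its terminal nitrogen. The two bonds to watch along the path are N4-C3, which forms, and N8-C1, which breaks.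

How far a bond has come means the share that it has made of its change in Wiberg bond order between the path's two ends; energies are electronic, at B3LYP-D3(BJ)/def2-SVP, in the gas phase, counted from the minimum at the reactant end of the path. This step's barrier is 27.6 kcal/mol and its reaction energy -1.6 kcal/mol. The saddle point has N4-C3 at 2.09 Å (bond order 0.37) and N8-C1 at 2.16 Å (bond order 0.32). At the saddle point the two forming and breaking bonds have come 51% of their way on the mean; its class, 47 steps computed alike, has a median of 53%, with eight of ten from 50% to 54%: this step lies at the lower edge of that span, within a point of its end. Of these steps the half with a reaction energy of +3.7 kcal/mol or under has its saddle points at a median of 50%, the other half at 54%: in this class the bonds have come less far at the saddle points of the less uphill steps; this step is of the less uphill half. Three classes, computed alike and ordered by their median reaction energies, each with that median and, behind it, the median of how far the bonds have come at its saddle points: 231 steps of the kind a diimide reduction of an alkene: -71.4 kcal/mol, 21%; 97 steps of the kind a [3,3]-sigmatropic rearrangement of an allylic imidate to an amide (the Overman type): -19.2 kcal/mol, 45%; this step's own class, 47 steps: +3.7 kcal/mol, 53%. In 0 of every 100 steps of this step's class the bond that stands in N4-C3's place is further along at the saddle point than the one in N8-C1's, in 94 the other way round; in 6 the two are level or no call can be made; in this step N8-C1 is the further along. Within 3 points of the median of this step's class: there lie eight of ten or more of its steps, and so much a next step of the class has to allow for; less far the less uphill that next step is.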